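Can you walk me through what happens in this step, `[BH3-:9][NH3+:6].Clc1cccc(C[CH:5]=[O:8])c1>>[BH2:9][NH2:6].Clc1cccc(C[CH2:5][OH:8])c1`?

Gladly, and we start with the bonds. Two bonds have to form, H6-O8 and H9-C5, and two have to break, H6-N6 and B9-H9. Now read the labels off the drawing. In the amine borane `[BH3-:9][NH3+:6]`, H6 is bonded to nitrogen N6 and H9 to boron B9, and the drawing puts a formal positive charge on N6 and a formal negative charge on B9. In the aldehyde `[O:8]=[CH:5]Cc1cccc(Cl)c1`, C5 carries a double bond to O8. A methylene group joins that carbon to a benzene ring. The ring has six members and bears a chlorine atom as well, with one ring carbon between the chlorine and the side chain.

On the right of the arrow, O8 carries the former H6 and C5 carries the former H9, so C5-O8 drops to a single bond and the aldehyde has become the alcohol `OCCc1cccc(Cl)c1`. B9 and N6 have each parted with one hydrogen, and `BN` is drawn without formal charges.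

The step drawn here, read from left to right, is a transfer of two hydrogens from an amine borane to a carbonyl group.

The drawing leaves open what we really want to know. Where along the path does the transition state lie? How high does it stand? Do the four bonds change together, or one after the other? And what is the energy of the step from one end to the other? To answer these, we follow the path from the reactant end to the product end.

Two conventions come with the numbers. Unless something else is named, an energy here is an electronic energy at B3LYP-D3(BJ)/def2-SVP in the gas phase, and a barrier is counted from the complex of the two partners. Also, bond orders are Wiberg bond orders in the IAO basis.

What is there to look at on the way up? Take H6 and H9: how far does each stand from the atom that holds it in the reactant, and how far from the atom that holds it in the product? In the calculation, at 26% of the stretch of the path in which the bonds change the electronic energy at B3LYP-D3(BJ)/def2-SVP in the gas phase is 6.4 kcal/mol above the complex of the two partners, with H6-O8 at 1.59 Å (bond order 0.13), H9-C5 at 1.69 Å (0.18), H6-N6 at 1.05 Å (0.76), B9-H9 at 1.26 Å (0.76). Keep those pairs of bonds in view: H6-N6 against H6-O8, and B9-H9 against H9-C5.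

Next comes the top of the climb. Where does the transition state lie on this stretch? The transition state lies at 45% of the stretch of the path in which the bonds change. Judged by how far the bond changes have come, the transition state is early.

How high does it stand? The calculation gives it a 9.1 kcal/mol barrier in electronic energy above the complex of the two partners at B3LYP-D3(BJ)/def2-SVP in the gas phase. The same structure carries a 13.3 kcal/mol barrier in electronic energy above the complex of the two partners at ωB97M-V/def2-TZVP//B3LYP-D3(BJ)/def2-SVP in the gas phase.

Now stay at that structure and compare the bonds. How do the two bonds at H9 stand against each other, and the two bonds at H6? B9-H9 and H9-C5 are about equally far along at the transition state, and H6-O8 and H6-N6 are about equally far along at the transition state. And how do the two pairs stand against each other? H9-C5 is further along than H6-O8 at the transition state.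

Do the bonds change together, or one after the other? Along the path the bonds change in one stage. For the two bonds at H6, along the path H6-O8 and H6-N6 change together.

Now cross to the other side of the transition state and return to the same two pairs of bonds. Which atoms hold H6 and H9 there? In the computed path, at 75% of the stretch of the path in which the bonds change the electronic energy at B3LYP-D3(BJ)/def2-SVP in the gas phase is 7.1 kcal/mol below the complex of the two partners, with H6-O8 at 0.99 Å (bond order 0.74), H9-C5 at 1.12 Å (0.82), H6-N6 at 1.66 Å (0.14), B9-H9 at 1.71 Å (0.12).

The point at 75% of that stretch is not the path's end: its energy stands 11.9 kcal/mol above the minimum at the product end of the path. The step has a reaction energy in electronic energy between the minima at the two ends of the path at B3LYP-D3(BJ)/def2-SVP in the gas phase that comes to -19.0 kcal/mol.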